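`O=[CH:2]O.[H]/[N:9]=[CH:4]/[N:7]=[C:6]=C`

Two bonds have to be made, C2-C6 and N9-H2, and one has to be given up: C2-H2 breaks. The partners are `O=[CH:2]O` and `[H]/[N:9]=[CH:4]/[N:7]=[C:6]=C`, and the result is `C=[C:6](/[N:7]=[CH:4]\[NH2:9])[C:2](=O)O`.

Where do these atoms stand in the drawn structures? C2 is the carbon of the acid and bears H2. In the other molecule N9 is one end of a chain that runs through C4 and N7 to C6, and C6 is doubly bonded to a terminal methylene carbon as well. In the product C6 carries the carboxyl group and N9 has become an amino nitrogen.

What happens to the chain between the two ends? N9-C4 drops to a single bond, C4-N7 rises to a double bond, and C6-N7 drops to a single bond. The methylene double bond at C6 is drawn alike on both sides.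

What shape does the saddle point take? The reacting atoms C2, H2, N9, C4, N7 and C6 form a ring of six atoms there.

How high is the barrier, and from where is it counted? Throughout, the level is B3LYP-D3(BJ)/def2-SVP in the gas phase and the energies are given in electronic energy, unless something else is named; a barrier is counted from the separated molecules. The optimised structures yield a barrier in electronic energy above the separated molecules at B3LYP-D3(BJ)/def2-SVP in the gas phase that comes to 25.3 kcal/mol.

What do the other levels give for this same step? The single-point energies start with a barrier in electronic energy above the separated molecules at M06-2X/def2-TZVP//B3LYP-D3(BJ)/def2-SVP in the gas phase that comes to 32.6 kcal/mol. As for the shift, set against B3LYP-D3(BJ)/def2-SVP, M06-2X/def2-TZVP//B3LYP-D3(BJ)/def2-SVP raises the barrier, counted from the separated molecules, by 7.4 kcal/mol, both in electronic energy in the gas phase.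

And the remaining level? Here the calculation finds a barrier in electronic energy above the separated molecules at ωB97M-V/def2-TZVP//B3LYP-D3(BJ)/def2-SVP in the gas phase that comes to 32.8 kcal/mol. Set against B3LYP-D3(BJ)/def2-SVP, ωB97M-V/def2-TZVP//B3LYP-D3(BJ)/def2-SVP raises the barrier, counted from the separated molecules, by 7.6 kcal/mol, both in electronic energy in the gas phase.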